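The forecaster thought first of a single cyclic reorganisation, expected to pass through no charged or radical intermediate. The reactant `[CH2:7]=[CH:5][CH2:1][S:9][C:4](=[CH2:6])C1CCC1` carries an allyl group on sulfur and a vinyl group on the same sulfur, and the vinyl carbon C4 also bears a cyclobutyl ring. The product `[CH2:1]=[CH:5][CH2:7][CH2:6][C:4](=[S:9])C1CCC1` has a thiocarbonyl group at C4 and a terminal alkene at the end of the chain. The labelled reaction is `C1CC([C:4]([S:9][CH2:1][CH:5]=[CH2:7])=[CH2:6])C1>>C1CC([C:4](=[S:9])[CH2:6][CH2:7][CH:5]=[CH2:1])C1`.

What has to happen can be read from the drawings. C6-C7 forms. S9-C1 breaks. C4-S9 rises to a double bond, and so does C1-C5. C6-C4 drops to a single bond, and C5-C7 drops to a single bond as well. The six reacting atoms form a ring of six at the transition state, and the path treated here is the boat.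

How high should the barrier be? The forecaster reasoned that the cost would come mainly from stretching the bond between sulfur and carbon while the new bond between the two carbons was still long. It reasoned that delocalisation around the ring would give part of that cost back. The boat was expected to cost more than a chair would. Sulfur was thought to make the shift easier than oxygen would, since the forecaster judged its bond to carbon long and weak. The forecaster assumed that the cyclobutyl group would be a spectator. From these thoughts it guessed a value for the barrier.

What lengths should the two changing bonds have? The forecaster expected the bond to sulfur to be clearly stretched at the saddle point. The new bond between the carbons was expected to remain long. With both bonds in transit, the forecaster pictured a transition state that would lie centrally between the two sides.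

Now to the optimised saddle point, and there to the new bond between the two methylene ends. The structure has a C6-C7 distance of 2.21 Å at the transition state, against a C6-C7 distance of 1.54 Å at the product end of the path. The blind forecast of 2.30 Å for C6-C7 at the transition state was 0.09 Å too long, which counts as a hit.

The next question is the bond from sulfur to the allyl carbon. It starts with an S9-C1 distance of 1.83 Å at the reactant end of the path, and the saddle point shows an S9-C1 distance of 2.45 Å at the transition state. On this length, the forecast of 2.48 Å for S9-C1 was 0.03 Å too long, which counts as a hit.

Is this stationary point a true saddle point, and what moves in it? The vibrational analysis yields a single imaginary frequency of 383i cm-1. Within that mode, of the stretching of the two forming and breaking bonds in the imaginary mode, C6-C7 makes up 74%.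

Then the height of the climb. A convention comes before any energy: the level is ωB97M-V/def2-TZVP//B3LYP-D3(BJ)/def2-SVP in the gas phase and the energies are given in electronic energy, unless something else is named; a barrier is counted from the reactant at its lowest located minimum. The rearrangement has a 30.5 kcal/mol barrier in electronic energy above the reactant at its lowest located minimum at ωB97M-V/def2-TZVP//B3LYP-D3(BJ)/def2-SVP in the gas phase. The blind forecast of 30.0 kcal/mol for the barrier in electronic energy above the reactant at its lowest located minimum at ωB97M-V/def2-TZVP//B3LYP-D3(BJ)/def2-SVP in the gas phase was 0.5 kcal/mol too low, which counts as a hit. For the two sides of the step the calculation finds a -4.9 kcal/mol reaction energy in electronic energy between the separate, relaxed molecules of the two sides at ωB97M-V/def2-TZVP//B3LYP-D3(BJ)/def2-SVP in the gas phase.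

How far have the bonds come at the top? A word on the quantities used: the charges are IAO charges and the bond orders are of Wiberg's kind, in the IAO basis, at B3LYP-D3(BJ)/def2-SVP. The forming bond shows a C6-C7 bond order of 0.38 at the transition state, the breaking bond an S9-C1 bond order of 0.40. The four bonds of the ring that only change their order can be read in pairs. One pair has a C4-S9 bond order of 1.39 and a C1-C5 bond order of 1.49. The other pair has a C6-C4 bond order of 1.48 and a C5-C7 bond order of 1.45.

Sulfur is the one heteroatom of the ring, and its charge can be followed. It carries 0.13 e on S9 at the reactant end of the path and -0.08 e on S9 at the transition state.

Expressed as progress, C6-C7 has covered 38% of the way to its product bond order, and S9-C1 has covered 60% of the way to its product bond order. On average the two forming and breaking bonds stand at 49% of their change in bond order. The analysis of all six bonds yields a synchronicity of 0.78 at the transition state, and along the path the bonds change in one stage.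

That leaves the place of the saddle point between the two sides: the blind forecast that the transition state would be central holds: the transition state is central.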